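What does the barrier of the step `C/[N+:4]([O-:9])=[CH:6]/c1cccs1.CO[C:7]#[CH:1]>>CO[C:7]1=[CH:1][O:9][N:4](C)[C@H:6]1c1cccs1` come to, and on what does the quoted number depend?

Start from the structures. In the nitrone, C6 carries a thiophene ring and one hydrogen and is double-bonded to N4. N4 carries a methyl group and the formal positive charge, and O9, with the formal negative charge, is bonded to N4. In the alkyne, C7 carries the methoxy group, C1 carries a hydrogen, and a triple bond joins the two carbons. Two bonds form, C6-C7 and O9-C1. C6-N4 drops to a single bond, and C7-C1 is drawn triple on the left and double on the right. The formal charges are gone on the right. The product carries a five-membered ring with the methoxy group, the methyl group and the thiophene ring as its substituents.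

The step drawn here, read from left to right, is a 1,3-dipolar cycloaddition of a nitrone to an alkyne.

Several questions stay open. How high does the saddle point stand above the complex? How far does that height move from one functional to another on the same geometries? How far does it move once a solvent continuum enters the calculation? Where does the path end?

A convention comes before any height: here the level is ωB97M-V/def2-TZVP//B3LYP-D3(BJ)/def2-SVP in the gas phase, energies are told in electronic energy and a barrier is measured from the complex of the two partners, save where something else is named. The calculation gives the step a barrier that comes to 23.4 kcal/mol above the complex of the two partners, in electronic energy at ωB97M-V/def2-TZVP//B3LYP-D3(BJ)/def2-SVP in the gas phase.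

That figure is one of several correct ones for the same saddle point. Keeping the geometries and changing the energy method yields a row of values. Side by side, on the geometries optimised at B3LYP-D3(BJ)/def2-SVP, the saddle point's and those of the minima on both sides, the barrier in electronic energy above the complex of the two partners in the gas phase comes to 21.0 kcal/mol at B3LYP-D3(BJ)/def2-SVP, 21.6 kcal/mol at M06-2X/6-31G(d), 21.9 kcal/mol at PBE0-D3(BJ)/def2-TZVP, 26.2 kcal/mol at ωB97X-D/def2-TZVP and 23.4 kcal/mol at ωB97M-V/def2-TZVP.

Each value can also be set against the one from the level that produced the geometries. Taking the pairs one by one, set against B3LYP-D3(BJ)/def2-SVP, M06-2X/6-31G(d)//B3LYP-D3(BJ)/def2-SVP moves the barrier, counted from the complex of the two partners, by 0.6 kcal/mol: the two values count as about the same; both barriers are in electronic energy in the gas phase. Next, set against B3LYP-D3(BJ)/def2-SVP, PBE0-D3(BJ)/def2-TZVP//B3LYP-D3(BJ)/def2-SVP moves the barrier, counted from the complex of the two partners, by 0.9 kcal/mol: the two values count as about the same; both barriers are in electronic energy in the gas phase. Then, set against B3LYP-D3(BJ)/def2-SVP, ωB97X-D/def2-TZVP//B3LYP-D3(BJ)/def2-SVP raises the barrier, counted from the complex of the two partners, by 5.2 kcal/mol; both barriers are in electronic energy in the gas phase.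

The solvent continuum comes last, with two models for each of two solvents. For the one solvent, at B3LYP-D3(BJ)/def2-SVP, in electronic energy, a conductor-like polarizable continuum model of acetonitrile in place of the gas phase raises the barrier, counted from the complex of the two partners, by 2.1 kcal/mol, and at B3LYP-D3(BJ)/def2-SVP, in electronic energy, the SMD (solvation model based on density) continuum model of acetonitrile in place of the gas phase raises the barrier, counted from the complex of the two partners, by 1.6 kcal/mol. For the other, at B3LYP-D3(BJ)/def2-SVP, in electronic energy, a conductor-like polarizable continuum model of toluene in place of the gas phase raises the barrier, counted from the complex of the two partners, by 1.1 kcal/mol, and at B3LYP-D3(BJ)/def2-SVP, in electronic energy, the SMD (solvation model based on density) continuum model of toluene in place of the gas phase moves the barrier, counted from the complex of the two partners, by 0.7 kcal/mol: the two values count as about the same.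

Now the far end of the path. The ring closure has a reaction energy of -36.5 kcal/mol between the minima at the two ends of the path, in electronic energy at B3LYP-D3(BJ)/def2-SVP in the gas phase. The step shows a reaction energy of -41.5 kcal/mol between the minima at the two ends of the path, in electronic energy at ωB97M-V/def2-TZVP//B3LYP-D3(BJ)/def2-SVP in the gas phase.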